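The bonds at stake stand in `c1ccc([N+:7](=[CH2:3])[O-:4])cc1.C1[CH:6]=[CH:8]1>>c1ccc([N:7]2[CH2:3][C@H:6]3C[C@H:8]3[O:4]2)cc1`: C3-C6 and O4-C8 form, C3-N7 drops to a single bond, and C6-C8 drops to a single bond. As drawn, from left to right, this step is a 1,3-dipolar cycloaddition of a nitrone to an alkene. As drawn, no bond breaks outright in this step: every bond of the two reactants remains in the product at some order. The nitrone `[CH2:3]=[N+:7]([O-:4])c1ccccc1` holds three of the reacting atoms in a chain, C3, N7 and O4. C3 is a methylene end, bonded to two hydrogens and doubly bonded to N7. N7 bears the formal positive charge, and its third neighbour is the phenyl group, an unsubstituted six-membered ring attached through one of its carbons. O4 is bonded to N7 alone and bears the formal negative charge. The alkene `[CH:8]1=[CH:6]C1` is cyclopropene. C6 and C8 are its two doubly bonded carbons, each bearing one hydrogen, and an unlabelled methylene carbon bonded to both of them completes a three-membered ring. This methylene group is the one group next to C6 and C8, and the alkene carries no substituent. The two alkene carbons are equivalent in the drawn reactant; the labels separate them by their new partners, C6 meeting C3 and C8 meeting O4. In the product `c1ccc([N:7]2[CH2:3][C@H:6]3C[C@H:8]3[O:4]2)cc1`, the atoms N7, C3, C6, C8 and O4, read in that order, make up a five-membered ring. This ring shares C6 and C8 with the three-membered ring, which remains in the product, so the product is bicyclic. N7 and O4 carry no formal charge there, and N7 keeps the phenyl group. N7-O4 is drawn as a single bond on both sides of the arrow. C3 remains a methylene group, now bonded to N7 and C6. C6 and C8 each keep one hydrogen and are drawn as stereocentres in the product. At the saddle point the reacting atoms form a ring of five atoms, and the arrangement is exo. A bond's progress is the share made of its change in Wiberg bond order from end to end of the path; the energies, electronic, in the gas phase, at B3LYP-D3(BJ)/def2-SVP, count from the complex of the two partners. The step has a barrier of 3.4 kcal/mol and a reaction energy of -54.1 kcal/mol. The saddle point has C3-C6 at 2.36 Å (bond order 0.25) and O4-C8 at 2.28 Å (bond order 0.22). At the saddle point the two forming bonds have come 22% of their way on the mean; its class, 415 steps computed alike, has a median of 39%, with eight of ten from 30% to 42%: this step lies under the lower end of that span. Halved at the median of their reaction energies, -20.9 kcal/mol, these steps show a median of 37% at the saddle points of the more downhill half and of 41% in the other half: in this class the bonds have come less far at the saddle points of the more downhill steps; this step is of the more downhill half. Its class beside two others computed alike, in the order of their median reaction energies; each gives that median and the median of how far the bonds have come at the saddle points: a 1,3-dipolar cycloaddition of an azimine to an alkyne, 158 steps: -51.5 kcal/mol, 30%; this step's class, 415 steps: -20.9 kcal/mol, 39%; an electrocyclic ring opening of a cyclobutene, 210 steps: -9.5 kcal/mol, 45%. On a next step of this step's class allow for 9 points to either side of the class's median: eight of ten or more of its steps lie within that; less far the more downhill that next step is.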